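`[CH2:8]=[N+:1]=[N-:6].COC(=O)[C:9](SC)=[CH2:4]`

Five atoms carry the whole change at the saddle point of this step: C8, N1 and N6 of `[CH2:8]=[N+:1]=[N-:6]`, and C4 and C9 of `COC(=O)[C:9](SC)=[CH2:4]`, with the ester carbonyl group arranged s-cis to the reacting double bond beside it. As drawn, the three-atom partner has a methylene end, C8, a central nitrogen with a formal positive charge, N1, and a terminal nitrogen with a formal negative charge, N6. The alkene has an unsubstituted methylene end, C4, while C9 bears both the methyl ester group and the methylthio group. C8-C4 forms and N6-C9 forms. C8-N1 drops to a single bond, and C4-C9 drops to a single bond. The product `COC(=O)[C@:9]1(SC)[N:6]=[N:1][CH2:8][CH2:4]1` holds a five-membered ring in which the two nitrogens are drawn with a double bond, and its substituted carbon has four different neighbours.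

The saddle point and the minima on both sides were optimised at B3LYP-D3(BJ)/def2-SVP in the gas phase; every other level discussed below is a single point on those structures. Two questions are open. How high is the barrier at the level of the geometries? What does each of the other levels make of the same step?

A convention is needed at this point: energies are given in electronic energy at B3LYP-D3(BJ)/def2-SVP in the gas phase, unless something else is named, and a barrier is counted from the separated molecules. At the level of the optimisation the cycloaddition has a 4.4 kcal/mol barrier in electronic energy above the separated molecules at B3LYP-D3(BJ)/def2-SVP in the gas phase. The next level by name yields a 9.7 kcal/mol barrier in electronic energy above the separated molecules at B3LYP/6-31G(d)//B3LYP-D3(BJ)/def2-SVP in the gas phase. The remaining level yields a 9.9 kcal/mol barrier in electronic energy above the separated molecules at ωB97X-D/def2-TZVP//B3LYP-D3(BJ)/def2-SVP in the gas phase.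

The reaction energies are a separate matter. In the same order of levels, the calculation finds a reaction energy of -32.8 kcal/mol in electronic energy between the separate, relaxed molecules of the two sides at B3LYP-D3(BJ)/def2-SVP in the gas phase. Then comes a reaction energy of -29.9 kcal/mol in electronic energy between the separate, relaxed molecules of the two sides at B3LYP/6-31G(d)//B3LYP-D3(BJ)/def2-SVP in the gas phase. The third value is a reaction energy of -34.6 kcal/mol in electronic energy between the separate, relaxed molecules of the two sides at ωB97X-D/def2-TZVP//B3LYP-D3(BJ)/def2-SVP in the gas phase.

What remains is the size of each shift in the barrier for this one saddle point. Set against B3LYP-D3(BJ)/def2-SVP, B3LYP/6-31G(d)//B3LYP-D3(BJ)/def2-SVP raises the barrier, counted from the separated molecules, by 5.3 kcal/mol, both in electronic energy in the gas phase. Set against B3LYP-D3(BJ)/def2-SVP, ωB97X-D/def2-TZVP//B3LYP-D3(BJ)/def2-SVP raises the barrier, counted from the separated molecules, by 5.5 kcal/mol, both in electronic energy in the gas phase.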